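`COC[C@H:5]1[CH:6]=[CH:8][CH2:1][S@:3](=O)[O:4]1`

Six atoms make up the ring of the sultine: C5, C6, C8, C1, S3 and O4. Going round it, C5 is bonded to C6, C6 is joined by a double bond to C8, C8 is bonded to the methylene carbon C1, C1 is bonded to the sulfur S3, S3 is bonded to the ring oxygen O4, and O4 is bonded back to C5. C5 carries the side chain with the methoxy group, and S3 carries a second oxygen outside the ring.

The reaction as drawn is `COC[C@H:5]1[CH:6]=[CH:8][CH2:1][S@:3](=O)[O:4]1>>COC/[CH:5]=[CH:6]\[CH:8]=[CH2:1].O=[S:3]=[O:4]`. As drawn, from left to right, this step is a retro-hetero-Diels-Alder loss of sulfur dioxide from a sultine to a diene.

Two bonds of the ring break, C1-S3 and C5-O4. Those breaks leave the carbon chain C5, C6, C8, C1 on one side and S3 with its two oxygens on the other. In the drawn products, C1-C8 rises to a double bond, C6-C5 rises to a double bond, C8-C6 drops to a single bond, and O4-S3 rises to a double bond. The side chain stays on C5.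

Three things are open: where the transition state lies, how high it stands, and how far the bond changes have come there. Energies and bond orders will answer them, and both need a convention. What follows is electronic energy at B3LYP-D3(BJ)/def2-SVP in the gas phase wherever nothing else is named, with each barrier counted from the minimum at the reactant end of the path. The charges are IAO charges and the bond orders are of Wiberg's kind, in the IAO basis.

Where on the way does the transition state lie? The transition state lies at 46% of the stretch of the path in which the bonds change. The reacting atoms form a ring of six atoms in the transition state, and its shape is endo.

What do C1-S3 and C5-O4 look like at the transition state? At 46% of the stretch of the path in which the bonds change the electronic energy at B3LYP-D3(BJ)/def2-SVP in the gas phase is 21.4 kcal/mol above the minimum at the reactant end of the path, with C1-S3 at 2.29 Å (bond order 0.40), C5-O4 at 2.00 Å (0.36).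

How high is the barrier in the calculation? The step has a 21.4 kcal/mol barrier in electronic energy above the minimum at the reactant end of the path at B3LYP-D3(BJ)/def2-SVP in the gas phase. Beside it stands a 27.6 kcal/mol barrier in electronic energy above the minimum at the reactant end of the path at ωB97M-V/def2-TZVP//B3LYP-D3(BJ)/def2-SVP in the gas phase.

How far have the bond changes come at the transition state? Judged by how far the bond changes have come at the transition state, 58% on average (under 40% early, over 60% late), the transition state is central; the per cent of the stretch says where it lies on the way, which is another measure. The path runs in one stage.

Further along the path, where do C1-S3 and C5-O4 stand? At 97% of the stretch of the path in which the bonds change the electronic energy at B3LYP-D3(BJ)/def2-SVP in the gas phase is 11.8 kcal/mol above the minimum at the reactant end of the path, with C1-S3 at 2.69 Å (bond order 0.10), C5-O4 at 2.63 Å (0.04).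

At 97% of that stretch the path is not yet at its end: the energy there lies 2.7 kcal/mol above the minimum at the product end of the path. The calculation finds a reaction energy in electronic energy between the minima at the two ends of the path at B3LYP-D3(BJ)/def2-SVP in the gas phase that comes to 9.1 kcal/mol.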